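`COc1cccc([C@@H:2]2[CH:3]=[CH:4][CH2:9]2)c1>>COc1cccc(/[CH:2]=[CH:3]/[CH:4]=[CH2:9])c1`

`c1ccc(C[C@H:2]2[CH:3]=[CH:4][CH2:9]2)cc1>>c1ccc(C/[CH:2]=[CH:3]/[CH:4]=[CH2:9])cc1`

Taken from left to right as drawn, each of the two reactions is an electrocyclic ring opening of a cyclobutene.

One group is changed between the two reactions, the group on C2: the 3-methoxyphenyl member carries a 3-methoxyphenyl ring there, and the benzyl member carries a benzyl group. On the left-hand side of each reaction stands a four-membered carbon ring made up of C2, C3, C4 and C9, in that order around the ring. C2 bears the group and one hydrogen, and C9 is the methylene of the ring. On the right-hand side stands an open chain of the same four carbons, a diene running from C2 to C9, with C9 as its methylene end and the group on the other end. C2-C9 breaks. C2-C3 rises to a double bond, drawn trans. C4-C9 rises to a double bond. C3-C4 drops to a single bond. On both sides the group sits on C2, an atom whose bonds change. In the 3-methoxyphenyl member a ring carbon is bonded straight to C2, and the methoxy group stands further off, meta on that ring. In the benzyl member a methylene carbon is bonded to C2, and the phenyl ring stands one atom further off.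

The same structures, optimised at B3LYP-D3(BJ)/def2-SVP, are used for both kinds of energy, and the harmonic frequencies come from that level; lower means further towards the negative; at 1.0 kcal/mol or less apart, two reaction energies are too close to call; one definition serves both members: right-hand side less left-hand side, taken between the reactant and the product, each at its lowest located minimum; the level B3LYP-D3(BJ)/def2-SVP and the gas phase are common to the four reaction energies; the zero-point-corrected energy of a molecule is its electronic energy together with what its harmonic vibrations hold at absolute zero.

The reaction energies in electronic energy are -16.9 kcal/mol (the 3-methoxyphenyl member) and -12.9 kcal/mol (the benzyl member): the 3-methoxyphenyl member is lower in reaction energy by 4.0 kcal/mol.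

The 3-methoxyphenyl member's reaction energy in the zero-point-corrected energy amounts to -17.5 kcal/mol, the benzyl member's to -13.8 kcal/mol; the 3-methoxyphenyl member's reaction energy is the lower of the two, by 3.7 kcal/mol.

Run the benzyl member's reaction forwards and the 3-methoxyphenyl member's backwards, on paper: the energy of that exchange is the benzyl member's reaction energy less the 3-methoxyphenyl member's.

As the kind of energy changes, the 3-methoxyphenyl member's reaction energy shifts by -0.6 kcal/mol, the benzyl member's by -0.9 kcal/mol; that takes the difference from +4.0 kcal/mol to +3.7 kcal/mol: a change of 0.3 kcal/mol.

For 177 counted pairs from 120 reactions of the class, this change of the kind of energy shifts a reaction energy by 0.8 kcal/mol and the difference within a pair by 0.2 kcal/mol, median sizes; in eight pairs out of ten the difference changes by at most 0.3 kcal/mol; a lower member is named in electronic energy in 114 pairs; in the zero-point-corrected energy that member stays lower in 111, gives way in none, and the call is too close in 3; this pair is one of the pairs counted for the class.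

For a pair of the class that was not counted, no correction is applied: the difference in electronic energy is taken over in the zero-point-corrected energy, and eight times out of ten that misses by 0.3 kcal/mol or less; the lower member stays the lower in 111 of 114 pairs that can be ranked; single reaction energies are shifted at least twice as much, 0.8 kcal/mol against 0.2 kcal/mol in the median; the counts compare one setting with the other and give no verdict on the harmonic treatment.

The rule, applied to this pair, misses by 0.3 kcal/mol, within the 0.3 kcal/mol allowed; and the 3-methoxyphenyl member keeps the lower reaction energy from electronic energy to the zero-point-corrected energy.

How often such an estimate holds was counted on some computed cases of the class; for further cases it may hold less often.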